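From `[CH:8]#[N+:6][NH-:7].CN(Cc1ccccc1)[C:5]#[N:1]>>CN(Cc1ccccc1)[c:5]1[nH:7][n:6][cH:8][n:1]1`, the bonds to be made are C8-N1 and N7-C5, and the bonds to be given up in part are C8-N6 and N1-C5, each drawn triple on the left.

The step drawn here, read from left to right, is a 1,3-dipolar cycloaddition of a nitrile imine to a nitrile.

Now the molecules, for my own reference. The left-hand molecule is a chain of three heavy atoms: C8, N6 and N7. C8 carries one hydrogen and is joined to N6 by the triple bond. N6 carries the formal plus charge and has no hydrogen. N7 is joined to N6 by a single bond and carries one hydrogen and the formal minus charge. Those two hydrogens are the only substituents on this chain.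

In the other molecule, the reacting pair is the cyano group, C5 triple-bonded to N1. N1 is the terminal atom and bears nothing else. C5 has one further bond, to an unlabelled amine nitrogen, and that nitrogen also holds a methyl group and a benzyl group. The benzyl group brings a six-membered carbon ring, drawn the same on both sides.

Reading the labels, C8, the carbon end of the chain, bonds to the nitrile nitrogen N1, and N7, the nitrogen end, bonds to the nitrile carbon C5.

New in the product is a five-membered ring of C5, N7, N6, C8 and N1, drawn neutral. With alternating bonds written out, C8-N6 and N1-C5 are its two double bonds. C5 now bears the amine nitrogen, while C8 and N7 each keep their hydrogen.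

On geometries from B3LYP-D3(BJ)/def2-SVP throughout: electronic energies in the gas phase, with barriers from the separated molecules. This step's barrier is 3.8 kcal/mol at B3LYP-D3(BJ)/def2-SVP and 8.2 kcal/mol at ωB97M-V/def2-TZVP: it moves by +4.4 kcal/mol. Over 32 steps of the class, computed alike, that change has a median of +3.8 kcal/mol; its middle eight tenths run from +2.6 kcal/mol to +4.9 kcal/mol: this step lies inside that span. A next step of this class computed alike: its barrier at B3LYP-D3(BJ)/def2-SVP plus the class's median, give or take 1.2 kcal/mol, is what to expect at ωB97M-V/def2-TZVP: it held in eight of ten or more of these steps. On this step itself 3.8 kcal/mol with the median added gives 7.6 kcal/mol, 0.6 kcal/mol from the 8.2 kcal/mol at ωB97M-V/def2-TZVP: within that allowance; without the median added the miss is 4.4 kcal/mol; this step is one of the 32 steps counted.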